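Question: how does the open chain `N/[N:2]=[CH:5]/[CH:1]=[N:8]/O` close to the ring `N[n:2]1[n:8](O)[cH:1][cH:5]1`, where on the path does the transition state lie, and how high is the barrier?

Start from the structures as drawn. The chain runs N2, C5, C1, N8. N2 carries an amino group and N8 carries a hydroxy group, while C5 and C1 each carry one hydrogen atom. In the reactant N2 is doubly bonded to C5, and C1 is doubly bonded to N8, with a single bond joining the two carbon atoms. In the product the two nitrogen atoms are joined, so a ring of four atoms is closed. N8-N2 forms; C5-N2 drops to a single bond; C1-N8 drops to a single bond; C1-C5 rises to a double bond. Nothing breaks outright, and the amino and hydroxy groups stay where they are.

What would one expect from this alone? The forecaster reasoned that the small ring would be costly to build. It thought that the new nitrogen-nitrogen bond would lie among many repelling lone pairs, those of the ring nitrogens and those of the two substituents, and that this would weaken it. The conjugation of the open chain was also expected to be given up. The forecaster concluded that the closure should cost energy overall and that the barrier should be high. An energy-consuming step should, the forecaster argued, have a transition state that looks like the product. The forecaster reasoned that only one bond forms and that the shifts of the double bonds would go along with it, so the path should run in a single stage.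

Now follow the calculated path, watching the distance between the two nitrogen atoms. Two conventions are needed: what follows is electronic energy at B3LYP-D3(BJ)/def2-SVP in the gas phase wherever nothing else is named, with each barrier counted from the minimum at the reactant end of the path, and bond orders are Wiberg bond orders in the IAO basis and charges are IAO charges. Look at the nitrogen ends of the chain within the opening part of the stretch: 26% into the stretch of the path in which the bonds change, the electronic energy at B3LYP-D3(BJ)/def2-SVP in the gas phase stands at 33.5 kcal/mol above the minimum at the reactant end of the path; N8-N2 is 2.19 Å long (bond order 0.21). The next thing to look at is the same pair of atoms at the end of the stretch, where 100% into that stretch the energy stands at 46.6 kcal/mol; N8-N2 is 1.62 Å long (bond order 0.80).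

As for the location of the saddle point, the transition state lies at 83% of the stretch of the path in which the bonds change. On its position: the blind forecast that the transition state would be late holds: judged by how far the bond changes have come, the transition state is late. The forecast that the path would run in one stage holds: along the path the bonds change in one stage.

That leaves the height of the climb. The calculation gives a barrier in electronic energy above the minimum at the reactant end of the path at B3LYP-D3(BJ)/def2-SVP in the gas phase that comes to 47.2 kcal/mol. A single-point energy on the same geometries yields a barrier in electronic energy above the minimum at the reactant end of the path at ωB97M-V/def2-TZVP//B3LYP-D3(BJ)/def2-SVP in the gas phase that comes to 44.2 kcal/mol. Regarding the size of the barrier, the blind forecast of 45.0 kcal/mol for the barrier in electronic energy above the minimum at the reactant end of the path at B3LYP-D3(BJ)/def2-SVP in the gas phase lies 2.2 kcal/mol under the calculated value.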